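A: We start at the reactant end of the path. The step as drawn is `CCS[C:3]([O:2][CH2:1][CH:5]=[CH2:7])=[S:6]>>CCS[C:3](=[O:2])[S:6][CH2:7][CH:5]=[CH2:1]`.

B: What is bonded to what at this end?

A: C3 carries O2, a double bond to S6 and an ethyl group through a second sulfur. O2 is joined to C1, C1 to C5, and C5 is double-bonded to C7, a methylene end.

B: And on the right of the arrow?

A: There S6 is joined to C7, C3 holds a double bond to O2, and C5 holds a double bond to C1, now a methylene end.

B: Which bonds change, then?

A: S6-C7 forms and O2-C1 breaks. C3-O2 rises to a double bond and S6-C3 drops to a single bond. C1-C5 rises to a double bond and C5-C7 drops to a single bond.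

B: Which atoms do these changes run through?

A: O2, C3, S6, C7, C5 and C1, and the ethyl group stands outside them. The step drawn here, read from left to right, is a concerted [3,3] rearrangement of an O-allylic thiono compound to the S-allylic thiolo compound.

B: What conventions do we use for energies and bonds?

A: Unless something else is named, an energy here is an electronic energy at B3LYP-D3(BJ)/def2-SVP in the gas phase, and a barrier is counted from the minimum at the reactant end of the path. Also, by bond order is meant the Wiberg bond order in the IAO basis, by charge the IAO charge.

B: What are S6-C7 and O2-C1 like at the start of the stretch in which they change?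

A: At 1% of the stretch of the path in which the bonds change the electronic energy at B3LYP-D3(BJ)/def2-SVP in the gas phase is 14.5 kcal/mol above the minimum at the reactant end of the path, with S6-C7 at 2.82 Å (bond order 0.05), O2-C1 at 1.50 Å (0.84).

B: Where does the transition state lie?

A: The transition state lies at 36% of the stretch of the path in which the bonds change. In the calculation O2, C3, S6, C7, C5 and C1 form a ring of six atoms at the saddle point, a boat.

B: How high is the barrier?

A: The calculation gives a 25.9 kcal/mol barrier in electronic energy above the minimum at the reactant end of the path at B3LYP-D3(BJ)/def2-SVP in the gas phase. Beside it stands a 31.2 kcal/mol barrier in electronic energy above the minimum at the reactant end of the path at ωB97M-V/def2-TZVP//B3LYP-D3(BJ)/def2-SVP in the gas phase. The path runs in one stage.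

B: And beyond the transition state, where do S6-C7 and O2-C1 stand?

A: At 50% of the stretch of the path in which the bonds change the electronic energy at B3LYP-D3(BJ)/def2-SVP in the gas phase is 24.1 kcal/mol above the minimum at the reactant end of the path, with S6-C7 at 2.47 Å (bond order 0.48), O2-C1 at 2.08 Å (0.23). At 50% of that stretch the path is not yet at its end: the energy there lies 34.8 kcal/mol above the minimum at the product end of the path. The step has a reaction energy in electronic energy between the minima at the two ends of the path at B3LYP-D3(BJ)/def2-SVP in the gas phase that comes to -10.7 kcal/mol.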